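At the reactant end of the path, before any bond has started to change, two molecules are present, and the step as drawn is `c1coc([C:4]([CH:1]=[CH2:3])=[O:6])c1.C1[CH:2]=[CH:8]1>>c1coc([C:4]2=[CH:1][CH2:3][C@H:2]3C[C@H:8]3[O:6]2)c1`.

As drawn, from left to right, this step is a hetero-Diels-Alder reaction of a heterodiene with an alkene.

Which atoms make up the heterodiene? In the ketone `[CH2:3]=[CH:1][C:4](=[O:6])c1ccco1` a chain of four atoms runs from the carbonyl oxygen O6 through the carbonyl carbon C4 and the vinyl carbon C1 to the methylene end C3. O6 is doubly bonded to C4, C1 is doubly bonded to C3, and a single bond joins C4 to C1.

Which atoms make up the alkene? It is cyclopropene, `[CH:8]1=[CH:2]C1`, with its double bond between C2 and C8. The third atom of this ring is an unlabelled methylene carbon, bonded to both C2 and C8.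

What sits on the reacting atoms? C4 bears a furan ring, attached through the ring carbon next to the furan oxygen. C1 carries one hydrogen and C3 carries two. Apart from the furan ring, the chain of the heterodiene bears nothing but hydrogen. C2 and C8 each carry one hydrogen, and each has the unlabelled methylene carbon as a neighbour.

Which bonds form? Two of them: C3-C2 and O6-C8. Each joins an end of the heterodiene to a carbon of the alkene. No bond breaks as drawn.

Which bonds change their order? C1-C4 rises to a double bond. C3-C1 drops to a single bond, C4-O6 drops to a single bond, and C2-C8 drops to a single bond.

What stands at the product end? The product is `[CH:1]1=[C:4](c2ccco2)[O:6][C@@H:8]2C[C@@H:2]2[CH2:3]1`. In this drawn structure C4, C1, C3, C2, C8 and O6 make a six-membered ring with one double bond, between C4 and C1. The three-membered ring is still there and shares the C2-C8 bond with the six-membered ring. C3 is now a ring methylene bonded to C1 and C2, and C8 is bonded to O6. The furan ring stays on C4, which is bonded to O6 as well.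

What lies between these two ends? The path was followed from the saddle point down to both of them. At the saddle point the reacting atoms form a ring of six atoms, and the shape is endo.

Counted from the complex of the two partners, the energies are electronic, at B3LYP-D3(BJ)/def2-SVP in the gas phase; how far a bond has come is measured by the share made of its change in Wiberg bond order from end to end of the path.

The barrier comes to 10.4 kcal/mol, the reaction energy to -50.5 kcal/mol.

The saddle point in numbers: C3-C2 2.14 Å (bond order 0.37) and O6-C8 2.25 Å (bond order 0.22).

There the two forming bonds have come 29% of their way on the mean; in its class, 165 steps computed alike, the median is 35% and eight of ten lie between 28% and 42%: this step lies at the lower edge of that span, within a point of its end.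

Of these steps the half with a reaction energy of -29.0 kcal/mol or under has its saddle points at a median of 30%, the other half at 39%: in this class the bonds have come less far at the saddle points of the more downhill steps; this step is of the more downhill half.

Three classes, computed alike and ordered by their median reaction energies, each with that median and, behind it, the median of how far the bonds have come at its saddle points: a diimide reduction of an alkene, 222 steps: -71.4 kcal/mol, 21%; this step's class, 165 steps: -29.0 kcal/mol, 35%; a [2+2] cycloreversion of a beta-lactone to a ketene and a carbonyl compound, 143 steps: +25.4 kcal/mol, 62%.

Over the steps of this step's class the bond in C3-C2's place is the further along at the saddle point in 63 of every 100, the one in O6-C8's place in 0; in 37 the two are level or no call can be made; for this step no call can be made.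

On a next step of this step's class allow for 7 points to either side of the class's median: eight of ten or more of its steps lie within that; less far the more downhill that next step is.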